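`Br[C:3]#[N+:2][O-:9].COC(=O)[C:4]#[C:5]c1ccccc1`

I start with the groups. Bromine sits on C3, the dipole carbon. N2 carries the positive formal charge and O9 the negative one. On the alkyne, the ester group sits on C4 and the phenyl ring on C5. Here is the reaction as drawn: `Br[C:3]#[N+:2][O-:9].COC(=O)[C:4]#[C:5]c1ccccc1>>COC(=O)[c:4]1[c:3](Br)[n:2][o:9][c:5]1-c1ccccc1`.

As drawn, from left to right, this step is a 1,3-dipolar cycloaddition of a nitrile oxide to an alkyne.

I read off the change. Two bonds must form, C3-C4 and O9-C5. The product has a five-membered ring, and the reacting atoms form a ring of five atoms at the transition state.

Now the height of the barrier, from the structures alone. One would expect the linear dipole to pay for bending. The forecaster reasoned that the ester group would activate the alkyne. The forecaster judged the attachment of O9 to the phenyl-bearing carbon to be the less favoured choice (probably a mistake, since polarity favours joining the nucleophilic oxygen to this electrophilic carbon), and it reasoned that an internal alkyne would push the barrier up. For the energy of the whole step, the forecaster expected a strongly exothermic reaction, since two pi bonds would become two sigma bonds. It thought the bromine on C3 would not alter this much.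

I need a convention before any energy: the level is ωB97M-V/def2-TZVP//B3LYP-D3(BJ)/def2-SVP in the gas phase and the energies are given in electronic energy, unless something else is named; a barrier is counted from the separated molecules. I commit to the bare electronic energy as my base. The calculation gives a barrier in electronic energy above the separated molecules at ωB97M-V/def2-TZVP//B3LYP-D3(BJ)/def2-SVP in the gas phase that comes to 10.6 kcal/mol. On the height of this climb, the blind forecast of 13.0 kcal/mol for the barrier in electronic energy above the separated molecules at ωB97M-V/def2-TZVP//B3LYP-D3(BJ)/def2-SVP in the gas phase was 2.4 kcal/mol too high.

Now I walk through the kinds of energy, one at a time. With zero-point energy I get a barrier in electronic energy with zero-point energy above the separated molecules at ωB97M-V/def2-TZVP//B3LYP-D3(BJ)/def2-SVP in the gas phase that comes to 10.8 kcal/mol. In enthalpy I write down a barrier in enthalpy above the separated molecules at ωB97M-V/def2-TZVP//B3LYP-D3(BJ)/def2-SVP in the gas phase that comes to 10.3 kcal/mol.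

Next is the free energy of activation, the gap in Gibbs energy between the saddle point and the starting point, which is the quantity that enters a rate. The harmonic treatment yields a barrier in free energy (harmonic, 1 atm) above the separated molecules at ωB97M-V/def2-TZVP//B3LYP-D3(BJ)/def2-SVP in the gas phase that comes to 22.9 kcal/mol. Treating the low modes after Grimme, I have a barrier in free energy (low modes after Grimme, 1 atm) above the separated molecules at ωB97M-V/def2-TZVP//B3LYP-D3(BJ)/def2-SVP in the gas phase that comes to 23.4 kcal/mol. I change the standard state and note a barrier in free energy (harmonic, 1 M) above the separated molecules at ωB97M-V/def2-TZVP//B3LYP-D3(BJ)/def2-SVP in the gas phase that comes to 21.1 kcal/mol. The Grimme treatment on that state gives a barrier in free energy (low modes after Grimme, 1 M) above the separated molecules at ωB97M-V/def2-TZVP//B3LYP-D3(BJ)/def2-SVP in the gas phase that comes to 21.5 kcal/mol.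

Now the zero of the count. The two partners also form a complex, and that is a starting point of its own. From there I find a barrier in electronic energy above the complex of the two partners at ωB97M-V/def2-TZVP//B3LYP-D3(BJ)/def2-SVP in the gas phase that comes to 16.0 kcal/mol. The free energy on this zero stands at a barrier in free energy (harmonic, 1 M) above the complex of the two partners at ωB97M-V/def2-TZVP//B3LYP-D3(BJ)/def2-SVP in the gas phase that comes to 17.8 kcal/mol.

I still want the gap between the two zeros. Counted from the complex of the two partners the barrier in electronic energy at B3LYP-D3(BJ)/def2-SVP in the gas phase is 8.0 kcal/mol higher than counted from the separated molecules. The depth of the complex is no sharp number here: in a double-zeta basis close partners borrow each other's basis functions, and that lowers both the complex and the transition state by a few kcal/mol against the separated molecules.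

Now to where the step leads. I write down a reaction energy of -87.8 kcal/mol in electronic energy between the minima at the two ends of the path at ωB97M-V/def2-TZVP//B3LYP-D3(BJ)/def2-SVP in the gas phase. I also note a reaction energy of -81.8 kcal/mol in electronic energy between the minima at the two ends of the path at B3LYP-D3(BJ)/def2-SVP in the gas phase. The two sides as separate molecules give a reaction energy of -93.3 kcal/mol in electronic energy between the separate, relaxed molecules of the two sides at ωB97M-V/def2-TZVP//B3LYP-D3(BJ)/def2-SVP in the gas phase. The blind forecast of -70.0 kcal/mol for the reaction energy in electronic energy between the separate, relaxed molecules of the two sides at ωB97M-V/def2-TZVP//B3LYP-D3(BJ)/def2-SVP in the gas phase was 23.3 kcal/mol too high.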